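`COC[C:3]1([C:6](=O)[N:2]=[N+:4]=[N-:7])CC1>>COC[C:3]1([N:2]=[C:6]=O)CC1.[N:4]#[N:7]`

`O=[C:6]([N:2]=[N+:4]=[N-:7])[C:3]1(c2ccccc2F)CC1>>[N:7]#[N:4].O=[C:6]=[N:2][C:3]1(c2ccccc2F)CC1`

Each of the two reactions drawn here, read from left to right, is a Curtius rearrangement.

The single change between the two structures is the group on C3: a methoxymethyl group in the methoxymethyl member, a 2-fluorophenyl group in the 2-fluorophenyl member. The methoxymethyl group reaches C3 through its methylene carbon, then come the ether oxygen and a methyl group; the 2-fluorophenyl group reaches C3 through a ring carbon of a benzene ring whose neighbouring ring carbon bears fluorine. Everything else is shared. Both reactants are acyl azides built on a cyclopropane ring, a ring of three carbons. C3 is the ring carbon that holds the changed group and also the carbonyl carbon C6. C6 bears the oxygen and N2, the inner end of the azide chain N2, N4, N7, in which N4 carries the formal positive charge and N7 the formal negative charge. In both reactions a new bond C3-N2 forms, C3-C6 breaks and N2-N4 breaks. C6-N2, drawn single in the reactant, is drawn double in the product, and N4-N7, drawn double in the reactant, is drawn triple in the product. C3 thus gains a bond and loses a bond, which places the changed group directly on a reacting atom. The products of each reaction are dinitrogen, made of N4 and N7, and an isocyanate in which N2 stands on C3 and C6 keeps its oxygen, with the cyclopropane ring and the changed group still in place.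

The numbers compared are electronic energies at B3LYP-D3(BJ)/def2-SVP; at 1.0 kcal/mol or less a gap counts as too close to call; the energies in both media rest on the geometries optimised in the gas phase; a barrier means, for both members, the height above the reactant at its lowest located minimum. For the methoxymethyl member the barrier in the gas phase is 41.2 kcal/mol, for the 2-fluorophenyl member it is 39.3 kcal/mol: the 2-fluorophenyl member has the lower barrier, by 1.9 kcal/mol. In a conductor-like polarizable continuum model of toluene the barrier is 39.9 kcal/mol for the methoxymethyl member and 38.6 kcal/mol for the 2-fluorophenyl member; the gap is 1.3 kcal/mol, and the lower barrier is the 2-fluorophenyl member's. With the change of medium the methoxymethyl member's barrier moves by -1.3 kcal/mol and the 2-fluorophenyl member's by -0.7 kcal/mol; taken as the 2-fluorophenyl member's barrier less the methoxymethyl member's, the gap is -1.9 kcal/mol in the gas phase and -1.3 kcal/mol in the conductor-like model of toluene, a move of 0.6 kcal/mol. Taking the counted pairs of the class together, 238 pairs of 183 reactions, barriers move by 0.8 kcal/mol in the median, gaps by 0.1 kcal/mol, each taken without its sign; in eight of ten pairs the gap moves by 0.3 kcal/mol at most; of the 100 pairs with a called gap in the gas phase the order is the same in the conductor-like model of toluene for 91, the other way round for none and too close to call for 9; the class's count takes in this pair too. With a further pair of the class in view, the gap in the conductor-like model of toluene is estimated as the gap in the gas phase, plus or minus 0.3 kcal/mol in eight cases of ten; the barriers themselves move at least twice as far: 0.8 kcal/mol in the median against 0.1 kcal/mol; what is counted is what the change of medium does to a pair's gap, not the error of the continuum model. The gap of this pair moves by 0.6 kcal/mol, which lies beyond the 0.3 kcal/mol that covers eight cases of ten; the order of the two holds, with the 2-fluorophenyl member the lower in the gas phase as in the conductor-like model of toluene.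

How often such an estimate holds was counted on some computed cases of the class; for further cases it may hold less often.

With the geometries unchanged, a better level, ωB97M-V/def2-TZVP, gives gas-phase barriers of 32.3 kcal/mol for the methoxymethyl member and 31.7 kcal/mol for the 2-fluorophenyl member. By those values the two barriers are too close to rank. In toluene, by the same solvent shifts as above, they become 31.0 kcal/mol for the methoxymethyl member and 31.0 kcal/mol for the 2-fluorophenyl member, so there the two barriers are too close to rank.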